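The forecaster thought first of a ring closure: an open chain of four carbons should turn its two ends toward each other until they join. What do the drawn structures say to that? The reactant `C/[CH:8]=[C:3](N)\[C:4](N)=[CH:2]/N` carries the chain C8, C3, C4, C2, with a methyl group on C8 and an amino group on each of C3, C4 and C2. In the product `C[CH:8]1[CH:2](N)[C:4](N)=[C:3]1N` these four carbons make a ring of four atoms. C2-C8 forms. C4-C2 drops to a single bond, C3-C8 drops to a single bond, and C4-C3 rises to a double bond.

What would have to be known to guess the height of the barrier? The forecaster reasoned that closing such a chain to a small ring should cost energy, and that the loss of conjugation would weigh against the one bond won. It reasoned that the amino groups on C3 and C4 would steady the open form somewhat beyond the closed one. The forecaster judged that none of the groups would polarise the chain strongly (probably a mistake, as amino groups are strong π donors and the one on C3 pushes electron density onto C8), so it expected a barrier in the usual range for an energy-costing closure of this kind. And the look of the transition state? The forecaster reasoned that a closure costing energy should have a late transition state, with the ends already turned and close, and it guessed the length of the forming bond on that ground.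

Now to what the calculation gives. How far apart are the two ends at the saddle point? It shows a C2-C8 distance of 2.29 Å at the transition state, against a C2-C8 distance of 1.59 Å at the product end of the path. Is this one saddle point on one continuous path? The calculation finds a single imaginary frequency of 510i cm-1, and the path has a single stage. How much bond is there across that gap? A word on the measure: the bond orders are of Wiberg's kind, in the IAO basis and the charges are IAO charges. The calculation gives a C2-C8 bond order of 0.48 at the transition state, and C2-C8 has covered 49% of the way to its product bond order. Around the ring it gives a C4-C2 bond order of 1.22, a C3-C8 bond order of 1.25 and a C4-C3 bond order of 1.42. Does charge move onto the ends? The calculation puts -0.09 e on C2 at the reactant end of the path and -0.25 e on C8; at the saddle point it puts -0.03 e on C2 at the transition state and -0.22 e on C8.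

How high is the climb, and counted from where? On the convention: energies are given in electronic energy at B3LYP-D3(BJ)/def2-SVP in the gas phase, unless something else is named, and a barrier is counted from the minimum at the reactant end of the path. The calculation gives a reaction energy of 9.5 kcal/mol in electronic energy between the minima at the two ends of the path at B3LYP-D3(BJ)/def2-SVP in the gas phase. Does the height depend on the functional? According to the calculation, the same saddle point gives a barrier in electronic energy above the minimum at the reactant end of the path in the gas phase of 51.0 kcal/mol at M06-2X/def2-TZVP, 48.9 kcal/mol at ωB97M-V/def2-TZVP and 46.2 kcal/mol at B3LYP-D3(BJ)/def2-SVP.

The guesses can now be taken one at a time. On the length of the forming bond: the blind forecast of 2.15 Å for C2-C8 at the transition state came out 0.14 Å too short, which counts as a hit. On the place of the saddle point along the path: the blind forecast that the transition state would be late does not hold: the transition state is central. On the height: the blind forecast of 42.0 kcal/mol for the barrier in electronic energy above the minimum at the reactant end of the path at B3LYP-D3(BJ)/def2-SVP in the gas phase came out 4.2 kcal/mol too low.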